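`C[C:5](=[O:9])[C:1](C(F)(F)F)=[C:10]=[O:4].C[C:8]#[CH:3]`

Read from the left of the drawing, the ketene carbon C10 stands next to C1, which carries the trifluoromethyl group and an acetyl group whose carbonyl oxygen is O9, while the alkyne offers a methyl group on C8 and a hydrogen on C3. The reaction as drawn is `C[C:5](=[O:9])[C:1](C(F)(F)F)=[C:10]=[O:4].C[C:8]#[CH:3]>>C[c:5]1[o:9][c:8](C)[cH:3][c:10](=[O:4])[c:1]1C(F)(F)F`. As drawn, from left to right, this step is a [4+2] cycloaddition of an alpha-oxoketene with an alkyne to a 4H-pyran-4-one.

On the left stand two molecules: the alpha-oxoketene `C[C:5](=[O:9])[C:1](=[C:10]=[O:4])C(F)(F)F`, in which C10 is the middle carbon of a cumulated pair of double bonds, and the terminal alkyne `[CH:3]#[C:8]C`, propyne. On the right stands one molecule, `C[c:8]1[cH:3][c:10](=[O:4])[c:1](C(F)(F)F)[c:5](C)[o:9]1`, a pyranone whose six-membered ring contains one oxygen. Two bonds are new on the product side: O9-C8 forms between the acetyl oxygen and the methyl-bearing alkyne carbon, and C10-C3 forms between the ketene carbon and the alkyne carbon that bears hydrogen. No pair of bonded atoms on the left is parted on the right. In the same step O9-C5 drops to a single bond, and C1-C10 drops to a single bond as well. C5-C1 rises to a double bond, and the triple bond C8-C3 becomes a double bond.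

Both reaction energies are taken between the separate, relaxed molecules of the two sides, the reactant side's energy being taken off the product side's; the level is B3LYP-D3(BJ)/def2-SVP in the gas phase, for geometries and harmonic frequencies too; in this class two molecules become one. In electronic energy the reaction energy is -62.9 kcal/mol, with zero-point energy -57.5 kcal/mol: this step's correction comes to +5.4 kcal/mol. Zero-point energy is what vibrations hold even at absolute zero; two molecules end as one, so free motion has turned into further vibrations, and the product side holds more zero-point energy. Across all classes, over 22,029 computed steps in which two molecules become one (none larger than 28 non-hydrogen atoms), the corrections centre on a median of +4.5 kcal/mol, with four in five between +3.4 kcal/mol and +5.6 kcal/mol; where no class is known, add 4.5 kcal/mol to the electronic reaction energy and keep a margin of 1.1 kcal/mol. That margin comes from the classes counted, most of them cycloadditions, and holds less often outside them. In this class by itself 277 steps are counted: a median correction of +5.6 kcal/mol, with four in five from +5.1 kcal/mol to +6.2 kcal/mol; the step told here stands inside that range. The finer rule puts the reaction energy with zero-point energy of a further step of the class at its electronic reaction energy plus 5.6 kcal/mol, margin 0.6 kcal/mol, as far as that range reaches from the median; neither margin says how accurate a reaction energy is at this level: each measures the spread of the correction. For this step the coarser estimate is -58.4 kcal/mol, the computed value -57.5 kcal/mol: 0.9 kcal/mol away, inside the coarser rule's margin of 1.1 kcal/mol. The class's rule on this step: -62.9 kcal/mol plus 5.6 kcal/mol gives -57.3 kcal/mol, 0.2 kcal/mol from the computed -57.5 kcal/mol, inside the class's margin of 0.6 kcal/mol; the nearer estimate is the class's.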